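`O=[C:6]1[C@H:1]2[CH:11]=[C:9](C(F)(F)F)[C@@H:4]([O:5]1)[CH:7]=[C:8]2c1ccccn1`

A trifluoromethyl group stands on C9, next to the reacting atom C4, and a pyridine ring, attached through the carbon beside its nitrogen, stands on C8, next to the reacting atom C1, in the step `O=[C:6]1[C@H:1]2[CH:11]=[C:9](C(F)(F)F)[C@@H:4]([O:5]1)[CH:7]=[C:8]2c1ccccn1>>O=[C:6]=[O:5].FC(F)(F)[c:9]1[cH:11][cH:1][c:8](-c2ccccn2)[cH:7][cH:4]1`. The step drawn here, read from left to right, is a retro-Diels-Alder loss of carbon dioxide from the bicyclic adduct of a 2-pyrone and an alkyne. The reactant `O=[C:6]1[O:5][C@H:4]2[CH:7]=[C:8](c3ccccn3)[C@@H:1]1[CH:11]=[C:9]2C(F)(F)F` is a bicyclic lactone in which C1 and C4 are the two bridgeheads, each carrying one hydrogen, and three bridges join them. One bridge runs through C11 and C9, which share a double bond; another runs through C8 and C7, which also share a double bond; the third is the ester unit, with the carbonyl carbon C6 bound to C1 and the ring oxygen O5 bound to C4. The product side holds two molecules. One is carbon dioxide, `O=[C:6]=[O:5]`, made up of C6, O5 and the carbonyl oxygen of the lactone. The other, `FC(F)(F)[c:9]1[cH:11][cH:1][c:8](-c2ccccn2)[cH:7][cH:4]1`, is a benzene ring that carries the trifluoromethyl group on C9 and the pyridine ring on C8, two atoms para to each other. Two bonds break: C1-C6 at one bridgehead and C4-O5 at the other. O5-C6, a single bond in the lactone, rises to a double bond in carbon dioxide. No pair of atoms that is unbonded in the reactant is bonded in the products. C1-C11, C1-C8, C9-C4, C4-C7, C11-C9 and C8-C7, drawn as single and double bonds in the reactant, are the six bonds of the benzene ring in the product. C1 and C4, four-coordinate in the reactant, are three-coordinate ring carbons in the product. The two levels differ in how the energy is computed, not in the structures: the geometries are those of B3LYP-D3(BJ)/def2-SVP; reaction energies are differences between the separate, relaxed molecules of the two sides; the comparison is of electronic energies in the gas phase. At B3LYP-D3(BJ)/def2-SVP this step's reaction energy is -46.1 kcal/mol; at ωB97M-V/def2-TZVP it is -42.5 kcal/mol; that is a shift of +3.6 kcal/mol. For this class (367 counted steps), the shift has its median at +3.6 kcal/mol; +3.0 kcal/mol to +4.4 kcal/mol holds eight of ten; among those counted, this step lies inside that span. For a further step in this class, add 3.6 kcal/mol to the value at B3LYP-D3(BJ)/def2-SVP, and the result estimates that step's reaction energy at ωB97M-V/def2-TZVP, usually to within 0.8 kcal/mol, that span's farthest reach from its median; that margin is on the change of level alone. Worked on this step, -46.1 kcal/mol plus 3.6 kcal/mol makes -42.5 kcal/mol: the value at ωB97M-V/def2-TZVP, to the tenth.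

How often such an estimate holds was counted on some computed cases of the class; for further cases it may hold less often.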